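The 3-cyanophenyl member: `F/[CH:7]=[CH:6]/[CH:2]=[CH2:9].N#Cc1cccc([CH:5]=[O:1])c1>>N#Cc1cccc([C@@H:5]2[C@H:7](F)[CH:6]=[CH:2][CH2:9][O:1]2)c1`. The difluoromethyl member: `F/[CH:7]=[CH:6]/[CH:2]=[CH2:9].FC(F)[CH:5]=[O:1]>>FC(F)[C@@H:5]1[C@H:7](F)[CH:6]=[CH:2][CH2:9][O:1]1`. Taken from left to right as drawn, each of the two reactions is a hetero-Diels-Alder reaction of a diene with a heterodienophile.

Both members start from one and the same diene, `F/[CH:7]=[CH:6]/[CH:2]=[CH2:9]`: a chain of four carbons, C7, C6, C2 and C9, with double bonds at C7-C6 and C2-C9 and a fluorine on C7. Its partner on the left-hand side is in each case an aldehyde, with C5 double-bonded to O1 and one hydrogen on C5. On the right-hand side of each reaction stands a single molecule with one new six-membered ring, made up of C5, C7, C6, C2, C9 and O1. Two bonds form that the left-hand side lacks: C7-C5 and C9-O1. C7-C6 drops to a single bond, C2-C9 drops to a single bond, and C5-O1 drops to a single bond. C6-C2 rises to a double bond.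

The one group that is changed is the group on C5. In the 3-cyanophenyl member it is a benzene ring joined to C5 through one of its ring carbons, with a cyano group away from C5, at the meta position of that ring. In the difluoromethyl member it is a single carbon joined directly to C5, bearing two fluorines and one hydrogen. On the left-hand side this group is attached to the aldehyde carbon; on the right-hand side it is attached to the same atom, C5, now a ring carbon bonded to O1 and C7. In both members and on both sides it sits on an atom whose bonds change.

What is compared throughout is the electronic reaction energy in the gas phase; one definition serves both members: right-hand side less left-hand side, taken between the separate, relaxed molecules of the two sides; the same structures, those optimised at B3LYP-D3(BJ)/def2-SVP, are used at both levels; a difference of 1.0 kcal/mol or less is too close to call; above that, the lower reaction energy is the more negative or less positive one.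

The reaction energies at B3LYP-D3(BJ)/def2-SVP are -22.2 kcal/mol (the 3-cyanophenyl member) and -32.4 kcal/mol (the difluoromethyl member); the difference comes to 10.2 kcal/mol, and the lower value belongs to the difluoromethyl member.

The 3-cyanophenyl member's reaction energy at ωB97M-V/def2-TZVP amounts to -25.2 kcal/mol, the difluoromethyl member's to -33.4 kcal/mol: a difference of 8.2 kcal/mol, and the difluoromethyl member lies lower.

The difference, the difluoromethyl member's reaction energy less the 3-cyanophenyl member's, is itself a reaction energy: that of a formal exchange, the difluoromethyl member's reaction run forwards and the 3-cyanophenyl member's run backwards.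

From B3LYP-D3(BJ)/def2-SVP to ωB97M-V/def2-TZVP, -3.0 kcal/mol is the shift of the 3-cyanophenyl member's reaction energy and -1.0 kcal/mol that of the difluoromethyl member's; the difference reads -10.2 kcal/mol at B3LYP-D3(BJ)/def2-SVP and -8.2 kcal/mol at ωB97M-V/def2-TZVP and so changes by 2.0 kcal/mol.

For 1,499 counted pairs from 1,358 reactions of the class, this change of level shifts a reaction energy by 1.3 kcal/mol and the difference within a pair by 0.5 kcal/mol, median sizes; in eight pairs out of ten the difference changes by at most 1.3 kcal/mol; a lower member can be named at B3LYP-D3(BJ)/def2-SVP in 1,075 pairs: at ωB97M-V/def2-TZVP the same member is lower in 960, the other in 2, and the call is too close in 113; this pair was itself counted for the class.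

On a further pair from this class, the difference at B3LYP-D3(BJ)/def2-SVP is kept as the estimate at ωB97M-V/def2-TZVP, with 1.3 kcal/mol either way covering eight cases out of ten; of the 1,075 ranked pairs the ranking survives in 960; one reaction energy alone shifts by 1.3 kcal/mol in the median, at least double the 0.5 kcal/mol of a difference; the 1.3 kcal/mol reflects how the differences scatter, not how accurate either level is.

For this pair the rule is off by 2.0 kcal/mol, a miss outside the 1.3 kcal/mol that covers eight pairs in ten; and the difluoromethyl member keeps the lower reaction energy from B3LYP-D3(BJ)/def2-SVP to ωB97M-V/def2-TZVP.

How often such an estimate holds was counted on some computed cases of the class; for further cases it may hold less often.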